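`Cl[C:7]([CH:9]=[C:6]=[O:1])=[O:5].[CH2:8]=[O:2]`

What happens to this ring-forming step with formaldehyde when the chloro group on C7 is swapped for a 4-bromophenyl group?

The single change is that group on C7, and everything else stays as drawn. Here is the chloro member: `Cl[C:7]([CH:9]=[C:6]=[O:1])=[O:5].[CH2:8]=[O:2]>>Cl[C:7]1=[CH:9][C:6](=[O:1])[O:2][CH2:8][O:5]1`. The 4-bromophenyl member starts from `O=C=CC(=O)c1ccc(Br)cc1`, meets the same formaldehyde, `C=O`, and ends as `O=C1C=C(c2ccc(Br)cc2)OCO1`.

Let us read the drawing. Two bonds form, O5-C8 and C6-O2. The product ring has six members. In that product O5-C7, C6-C9 and O2-C8 each drop to a single bond and C7-C9 rises to a double bond. C7 itself forms no new bond, then, and the varied group sits on an atom right beside O5, which does form one.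

Two questions are open. What does the swap do to the barrier, and what differs at the transition state?

Energies come in here: what follows is electronic energy at ωB97M-V/def2-TZVP on geometries from B3LYP-D3(BJ)/def2-SVP in the gas phase wherever nothing else is named, with each barrier counted from the separated molecules. For the two barriers themselves, from the 4-bromophenyl member to the chloro member the barrier in electronic energy above the separated molecules at ωB97M-V/def2-TZVP//B3LYP-D3(BJ)/def2-SVP in the gas phase goes up by 2.1 kcal/mol, from 3.0 kcal/mol to 5.1 kcal/mol.

Now look at each transition state, one bond at a time. To keep the terms clear, by bond order is meant the Wiberg bond order in the IAO basis, at B3LYP-D3(BJ)/def2-SVP. O5 sits on C7. The bond to take up now is O5-C8, and the calculation sets the pair side by side: the share of its change in bond order that O5-C8 has made at the transition state of the 4-bromophenyl member, 15%, and that at the transition state of the chloro member, 20%, are about the same.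

C6 stands two bonds from C7, through C9. Next comes C6-O2, the bond to the formaldehyde oxygen: the share of its change in bond order that C6-O2 has made at the transition state of the 4-bromophenyl member, 16%, is smaller than that at the transition state of the chloro member, 30%.

What of the two new bonds as a pair? The mean share of their change in bond order that the two forming bonds have made at the transition state of the chloro member, 25%, is larger than that at the transition state of the 4-bromophenyl member, 15%, and the transition state is early in both members.

How evenly do they change within each member? The synchronicity at the transition state of the chloro member, 0.79, is smaller than that at the transition state of the 4-bromophenyl member, 0.96.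

Where does the step end in each case? The reaction energy in electronic energy between the separate, relaxed molecules of the two sides at ωB97M-V/def2-TZVP//B3LYP-D3(BJ)/def2-SVP in the gas phase for the chloro member, -25.1 kcal/mol, is higher than that for the 4-bromophenyl member, -34.9 kcal/mol.

For the method behind the geometries, the barriers come out separately: the barrier in electronic energy above the separated molecules at B3LYP-D3(BJ)/def2-SVP in the gas phase for the 4-bromophenyl member, -2.1 kcal/mol, is lower than that for the chloro member, 0.4 kcal/mol.

Does the share of bond-order change at C6-O2 go along with the barrier in this pair?

In this pair the lower barrier in electronic energy above the separated molecules at ωB97M-V/def2-TZVP//B3LYP-D3(BJ)/def2-SVP in the gas phase goes with the smaller share of its change in bond order that C6-O2 has made at the transition state.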